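`C[Si](C)(C)C[C:9]1=[C:4](Cl)[C:6](=[O:10])[C:2](=[O:5])[N:1]1C>>C[Si](C)(C)C/[C:9](=[N:1]\C)[C:4](Cl)=[C:6]=[O:10].[C-:2]#[O+:5]`

`COC(=O)c1ccc([C:9]2=[C:4](Cl)[C:6](=O)[C:2](=[O:5])[N:1]2C)cc1>>COC(=O)c1ccc(/[C:9]([C:4](Cl)=[C:6]=O)=[N:1]\C)cc1.[C-:2]#[O+:5]`

One class holds both reactions shown: taken from left to right as drawn, either one is a loss of carbon monoxide from a pyrrole-2,3-dione to an imidoylketene.

The (trimethylsilyl)methyl member and the 4-(methoxycarbonyl)phenyl member have one core in common on the left-hand side: a single molecule holding a five-membered ring of N1, C2, C6, C4 and C9, with a methyl group on N1, O5 on C2 as a carbonyl oxygen, a second carbonyl oxygen on C6, a chlorine on C4, and a double bond between C4 and C9. On the right-hand side of each reaction stand two molecules. One is carbon monoxide, made of C2 and O5. The other is an open chain in which C9 is joined to N1 and C4, and C4 to C6. In both members the ring is gone: N1-C2 breaks and C2-C6 breaks. N1-C9 rises to a double bond, C6-C4 rises to a double bond, and C4-C9 drops to a single bond. C2-O5 is a double bond on the left and a triple bond on the right. The one group that is changed is the substituent on C9, an atom whose bonds to N1 and C4 both change, and it stands on C9 on both sides. In the (trimethylsilyl)methyl member a methylene carbon is joined to C9, and the silicon atom with its three methyl groups stands next to that carbon. In the 4-(methoxycarbonyl)phenyl member a benzene ring is joined to C9 through one ring carbon, and the ester group stands para to that carbon, further off from C9.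

Either member's reaction energy is a difference between the separate, relaxed molecules of the two sides: right-hand side less left-hand side; only the medium changes; the reaction energies stay electronic and at B3LYP-D3(BJ)/def2-SVP; a difference of 1.0 kcal/mol or less is too close to call; above that, the lower reaction energy is the more negative or less positive one; the structures of reactants and products were optimised once, in the gas phase, and both media use them. For the reaction energy in the gas phase the calculation returns 48.2 kcal/mol for the (trimethylsilyl)methyl member and 46.5 kcal/mol for the 4-(methoxycarbonyl)phenyl member; the 4-(methoxycarbonyl)phenyl member's reaction energy is the lower of the two, by 1.7 kcal/mol. The reaction energies in a conductor-like polarizable continuum model of acetonitrile are 54.4 kcal/mol (the (trimethylsilyl)methyl member) and 51.2 kcal/mol (the 4-(methoxycarbonyl)phenyl member); the 4-(methoxycarbonyl)phenyl member's reaction energy is the lower of the two, by 3.2 kcal/mol. On paper, the 4-(methoxycarbonyl)phenyl member's reaction forwards and the (trimethylsilyl)methyl member's backwards add up to an exchange, whose energy is the 4-(methoxycarbonyl)phenyl member's reaction energy less the (trimethylsilyl)methyl member's. On going from the gas phase to the conductor-like model of acetonitrile the reaction energy of the (trimethylsilyl)methyl member shifts by +6.2 kcal/mol, the one of the 4-(methoxycarbonyl)phenyl member by +4.7 kcal/mol; that takes the difference from -1.7 kcal/mol to -3.2 kcal/mol: a change of 1.5 kcal/mol. From 139 reactions of this class 202 pairs were formed and counted: one reaction energy shifts by 4.5 kcal/mol and a pair's difference by 0.7 kcal/mol (median sizes); in eight pairs out of ten the difference changes by 1.6 kcal/mol at most; a lower member can be named in the gas phase in 150 pairs: in the conductor-like model of acetonitrile the same member is lower in 135, the other in none, and the call is too close in 15; this pair was itself counted. If a further pair from the class is to be judged, the difference in the gas phase is kept as the estimate in the conductor-like model of acetonitrile, with 1.6 kcal/mol either way covering eight cases out of ten; the lower member stays the lower in 135 of 150 pairs that can be ranked; single reaction energies are shifted at least twice as much, 4.5 kcal/mol against 0.7 kcal/mol in the median; the accuracy of the continuum model is not what these counts test. This pair's own difference changes by 1.5 kcal/mol between the two settings, within the rule's 1.6 kcal/mol; the 4-(methoxycarbonyl)phenyl member stays the lower member, in the gas phase and in the conductor-like model of acetonitrile.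

How often such an estimate holds was counted on some computed cases of the class; for further cases it may hold less often.

With the geometries unchanged, a better level, ωB97M-V/def2-TZVP, gives gas-phase reaction energies of +38.7 kcal/mol for the (trimethylsilyl)methyl member and +36.0 kcal/mol for the 4-(methoxycarbonyl)phenyl member.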